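I start with the drawing. The diene is `CS(=O)(=O)/[CH:6]=[CH:8]/[CH:5]=[CH2:4]`. A methylsulfonyl group sits on C6, and C4 is the bare methylene end. One aldehyde is `Clc1ccccc1[CH:9]=[O:3]`, with a 2-chlorophenyl group on its carbonyl carbon C9. The other is `FC(F)[CH:9]=[O:3]`, with a difluoromethyl group on C9. I write the first member out in full: `CS(=O)(=O)/[CH:6]=[CH:8]/[CH:5]=[CH2:4].Clc1ccccc1[CH:9]=[O:3]>>CS(=O)(=O)[C@H:6]1[CH:8]=[CH:5][CH2:4][O:3][C@H:9]1c1ccccc1Cl`. Two bonds form, C6-C9 and C4-O3, and a six-membered ring closes. C9-O3 drops to a single bond. C6-C8 and C5-C4 drop to single bonds as well, and C8-C5 rises to a double bond. The one change stands directly on C9, an atom that takes on a new bond.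

The forecaster reasoned that the ease of the reaction would depend strongly on how electrophilic C9 was. It expected the difluoromethyl group to make C9 markedly more electrophilic. The 2-chlorophenyl group should stabilize the aldehyde by conjugation and leave C9 less electrophilic. The forecaster concluded that the difluoromethyl member would have the lower barrier, and it guessed a size for the gap.

The level is ωB97M-V/def2-TZVP//B3LYP-D3(BJ)/def2-SVP in the gas phase, the energies are given in electronic energy and a barrier is counted from the separated molecules, unless something else is named. Now the order of the two barriers. The blind forecast that the difluoromethyl member would have the lower barrier holds: the barrier in electronic energy above the separated molecules at ωB97M-V/def2-TZVP//B3LYP-D3(BJ)/def2-SVP in the gas phase for the 2-chlorophenyl member, 24.1 kcal/mol, is higher than that for the difluoromethyl member, 19.9 kcal/mol. The blind forecast of 3.0 kcal/mol for the gap by which the difluoromethyl member would lie below the other, both barriers taken in electronic energy above the separated molecules at ωB97M-V/def2-TZVP//B3LYP-D3(BJ)/def2-SVP in the gas phase, came out 1.2 kcal/mol too small, which counts as a hit.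

I state the effect of the group on C9 plainly. The barrier in electronic energy above the separated molecules at ωB97M-V/def2-TZVP//B3LYP-D3(BJ)/def2-SVP in the gas phase of the difluoromethyl member lies 4.2 kcal/mol below that of the 2-chlorophenyl member. I check the same pair once again. The barrier in electronic energy above the separated molecules at B3LYP-D3(BJ)/def2-SVP in the gas phase for the difluoromethyl member, 11.1 kcal/mol, is lower than that for the 2-chlorophenyl member, 16.6 kcal/mol.

I move on to the transition states. Both are endo, and in each the reacting atoms form a ring of six atoms. Where does each one sit on the path? The transition state is central in both members.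

I ask about C6-C9 now, the new bond that ends on the changed carbon. C6-C9 at the transition state of the 2-chlorophenyl member, 2.23 Å, is longer than that bond at the transition state of the difluoromethyl member, 2.10 Å. I want bond orders as well. By bond order is meant the Wiberg bond order in the IAO basis, at B3LYP-D3(BJ)/def2-SVP. With that settled, the share of its change in bond order that C6-C9 has made at the transition state of the difluoromethyl member, 44%, is larger than that at the transition state of the 2-chlorophenyl member, 38%.

Then the other new bond, C4-O3, between the aldehyde oxygen and the methylene end. C4-O3 at the transition state of the 2-chlorophenyl member, 1.81 Å, is shorter than that bond at the transition state of the difluoromethyl member, 1.99 Å. The share of its change in bond order that C4-O3 has made at the transition state of the difluoromethyl member, 38%, is smaller than that at the transition state of the 2-chlorophenyl member, 53%.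

That leaves the end of the step. The reaction energy in electronic energy between the separate, relaxed molecules of the two sides at ωB97M-V/def2-TZVP//B3LYP-D3(BJ)/def2-SVP in the gas phase for the 2-chlorophenyl member, -26.8 kcal/mol, is higher than that for the difluoromethyl member, -33.7 kcal/mol.

Does the C4-O3 distance at the transition state go along with the barrier here? In this pair the lower barrier in electronic energy above the separated molecules at ωB97M-V/def2-TZVP//B3LYP-D3(BJ)/def2-SVP in the gas phase goes with the longer C4-O3 distance at the transition state.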